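`C/[CH:7]=[CH:6]/N.N[CH:8]=[O:5]`

New bonds needed: C7-C8 and C6-O5; double bonds to be spent: C6-C7 and C8-O5; the reaction as drawn is `C/[CH:7]=[CH:6]/N.N[CH:8]=[O:5]>>C[CH:7]1[CH:8](N)[O:5][CH:6]1N`. Sorted by what happens to the bonds, this step stands with steps that start from two molecules, from a public data set, recomputed at one level, in which likewise a carbon-carbon bond forms, a carbon-oxygen bond forms, a carbon-carbon double bond becomes a single bond and a carbon-oxygen double bond becomes a single bond. For the class it counts which bonds change and which of them share an atom, nothing else in the molecules; no member has more than 10 non-hydrogen atoms.

Notes on the drawing. The alkene `C/[CH:7]=[CH:6]/N` is an aminopropene: C6 carries an amino group and one hydrogen, C7 carries a methyl group and one hydrogen, and those two groups are drawn trans across the double bond. The other molecule, `N[CH:8]=[O:5]`, is formamide: C8 carries an amino group and one hydrogen and has its double bond to the oxygen O5. Two atoms of the alkene pair up with two atoms of formamide. C7-C8 forms, which joins the methyl-bearing alkene carbon to the carbonyl carbon. C6-O5 forms, which joins the amino-bearing alkene carbon to the carbonyl oxygen. In the same step C6-C7 drops to a single bond and C8-O5 drops to a single bond. At the saddle point the reacting atoms form a ring of four atoms. New in the product `C[CH:7]1[CH:8](N)[O:5][CH:6]1N` is an oxetane, a four-membered ring with one oxygen: O5 now has two carbon neighbours, C6 and C8, each bearing an amino group and a hydrogen, while C7 bears the methyl group and a hydrogen. The product is drawn with its three ring carbons left open in stereochemistry.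

The two barriers are taken from the separated molecules; one level serves throughout, B3LYP-D3(BJ)/def2-SVP, for geometries and harmonic frequencies too; free energies are for ideal gases at 1 atm each, 298.15 K; in this class two molecules meet at the saddle point. A Gibbs free energy of activation adds to the electronic barrier the changes in zero-point energy, thermal enthalpy and, times minus the temperature, entropy. For this step the calculation gives 40.6 kcal/mol in electronic energy and 54.7 kcal/mol in free energy: its correction is +14.1 kcal/mol. By itself the entropy term is +13.4 kcal/mol: two molecules that moved freely are one unit at the saddle point, and that motion is now vibration. +13.7 kcal/mol is the median correction over 181 of the class's steps, and +12.1 kcal/mol to +15.3 kcal/mol holds four in five of them; the step told here lies inside that range. With only the electronic barrier of a further step in hand: add 13.7 kcal/mol, keep 1.6 kcal/mol as margin; at least four of five counted steps lay inside. Applied here the rule yields 54.3 kcal/mol, the calculation 54.7 kcal/mol; that leaves 0.4 kcal/mol, which is inside the margin.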